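`C[N-:4][N+:2]#[C:5]C(F)(F)F.COC(=O)CC[C:6]#[CH:1]`

Bonds to make: C5-C1 and N4-C6, both new on the product side of `C[N-:4][N+:2]#[C:5]C(F)(F)F.COC(=O)CC[C:6]#[CH:1]>>COC(=O)CC[c:6]1[n:4](C)[n:2][c:5](C(F)(F)F)[cH:1]1`. As drawn, no bond breaks outright and no atom leaves.

As drawn, from left to right, this step is a 1,3-dipolar cycloaddition of a nitrile imine to an alkyne.

The nitrile imine `C[N-:4][N+:2]#[C:5]C(F)(F)F` has the chain C5, N2, N4 at its core. C5 has a triple bond to N2, and N2 has a single bond to N4. N2 carries the formal positive charge and N4 the formal negative charge. N4 bears a methyl group, and C5 bears a trifluoromethyl group.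

The alkyne `[CH:1]#[C:6]CCC(=O)OC` has its triple bond between C1 and C6, at the end of the chain. C1 is the terminal carbon and carries one hydrogen. C6 bears a tether of two methylene groups that ends in a methyl ester.

The product `COC(=O)CC[c:6]1[cH:1][c:5](C(F)(F)F)[n:2][n:4]1C` is a neutral pyrazole, a five-membered ring running C6, N4, N2, C5, C1 and back to C6. Neither formal charge is left in the drawing. C5-N2 and C1-C6, triple bonds on the left, are ring bonds on the right. The new C5-C1 bond joins the carbon with the trifluoromethyl group to the carbon with the hydrogen. The new N4-C6 bond joins the methylated nitrogen to the carbon with the tether.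

The energies are electronic, in the gas phase; a reaction energy is the difference between the separate, relaxed molecules of the two sides; both levels are run on one set of geometries, from B3LYP-D3(BJ)/def2-SVP.

For this step the calculation gives a reaction energy of -119.4 kcal/mol at B3LYP-D3(BJ)/def2-SVP and of -109.4 kcal/mol at B3LYP-D3(BJ)/def2-TZVP, a shift of +10.0 kcal/mol.

In this class, with 384 steps counted, the median shift is +8.7 kcal/mol and eight of ten fall between +7.9 kcal/mol and +10.2 kcal/mol; this step is among those counted and lies inside that span.

With a further step of this class in hand, add 8.7 kcal/mol to the value at B3LYP-D3(BJ)/def2-SVP, and the result estimates that step's reaction energy at B3LYP-D3(BJ)/def2-TZVP, with a margin of 1.5 kcal/mol, as far as that span reaches from the median; the margin is on the shift between the two levels alone, not on how accurate either level is.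

This step by the rule: -119.4 kcal/mol plus 8.7 kcal/mol comes to -110.7 kcal/mol, where B3LYP-D3(BJ)/def2-TZVP gives -109.4 kcal/mol; the difference, 1.3 kcal/mol, is inside the margin.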